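The bonds you have to make and break stand in this drawing, `C/N=[CH:6]\[NH:9]/[C:5](N)=[N:8]/O>>[H]/[N:9]=[C:5](\N)[N:8](O)/[CH:6]=N\C`: C6-N8 has to form and N9-C6 has to break. This step is classed by the bonds that change in it: a carbon-nitrogen bond forms, a carbon-nitrogen bond breaks, a carbon-nitrogen single bond becomes a double bond and a carbon-nitrogen double bond becomes a single bond; the other members are steps that start from one molecule, taken from two public data sets and computed anew, that share this pattern. The class takes in which changing bonds share an atom and leaves out all else in a structure; in size the members go up to 9 non-hydrogen atoms.

What are you looking at in the reactant? It is an open-chain molecule, and the place to start is C5: this carbon bears an amino group, a single bond to N9 and a double bond to N8. N8 carries a hydroxy group and no hydrogen. N9 carries one hydrogen and stands between C5 and C6. C6 bears one hydrogen and a double bond to a nitrogen that carries a methyl group. Where does C6 go? It passes from N9 to N8, the second nitrogen bonded to C5. N9-C5 rises to a double bond, and C5-N8 drops to a single bond. At the saddle point C5, N8, C6 and N9 form a ring of four atoms. What is new in the product? N8 now bears the hydroxy group, C5 and C6, all by single bonds, and N9 bears its hydrogen and a double bond to C5.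

Counted from the minimum at the reactant end of the path: electronic energies, gas phase, geometries from B3LYP-D3(BJ)/def2-SVP throughout. This step's barrier reads 46.2 kcal/mol at B3LYP/def2-SVP and 46.6 kcal/mol at B3LYP-D3(BJ)/def2-SVP, a move by +0.4 kcal/mol. The class's own record, 83 steps computed alike: a median move of 0.0 kcal/mol, eight of ten from -0.8 kcal/mol to +0.7 kcal/mol: this step lies inside that span. A small median move, 0.0 kcal/mol: the allowance is what to mind; take the barrier at B3LYP/def2-SVP of a next step computed alike and add the median of its class; the barrier at B3LYP-D3(BJ)/def2-SVP should lie within 0.8 kcal/mol of that: eight of ten or more of the counted steps lay inside. With nothing added this step's barriers at B3LYP/def2-SVP and at B3LYP-D3(BJ)/def2-SVP lie 0.4 kcal/mol apart; once the median is added the distance is 0.4 kcal/mol (the sum: 46.2 kcal/mol): within the allowance. This step belongs to the 83 steps counted.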